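`C[C:1](C)=[N+:4]=[N-:7].C/[CH:8]=[CH:6]/CO`

Student: When the diazo compound adds across the alkene, how do the new ring bonds close along the path, and where does the top of the climb lie?

Tutor: Start with the ring of atoms in which everything happens. Five reacting atoms make it up: C1, N4 and N7 from one molecule, C8 and C6 from the other. The diazo partner is `C[C:1](C)=[N+:4]=[N-:7]`. In it C1 carries two methyl groups and is joined to N4, which bears the formal positive charge, and N4 is joined to the terminal N7, which bears the formal negative charge. The alkene partner is `C/[CH:8]=[CH:6]/CO`. Here C8 carries a methyl group and C6 carries the hydroxymethyl group, and the two carbons share a double bond.

Now read the product, `C[C:1]1(C)[N:4]=[N:7][C@@H:8](C)[C@@H:6]1CO`. C1 is joined to C6, and N7 is joined to C8, so a ring closes. Two bonds form: C1-C6 forms, and N7-C8 forms. Inside the ring, C1-N4 drops to a single bond and C6-C8 drops to a single bond. The double bond of the product lies between the two nitrogen atoms.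

That leaves several things open which the drawings cannot tell us. How long are the two new bonds at the reactant end of the path, and how long at the product end? Where between these ends does the transition state lie? How far has each new bond come there? How high is the barrier?

Two conventions are needed. On the bonding side, charges are IAO charges and bond orders are Wiberg bond orders in the IAO basis. On the energy side, energies are given in electronic energy at B3LYP-D3(BJ)/def2-SVP in the gas phase, unless something else is named, and a barrier is counted from the complex of the two partners.

Look at the reactant end and watch the two gaps that have to close, one carbon to carbon and one nitrogen to carbon. In the calculation, 3% into the stretch of the path in which the bonds change, the electronic energy at B3LYP-D3(BJ)/def2-SVP in the gas phase stands at 9.1 kcal/mol above the complex of the two partners; C1-C6 is 2.70 Å long (bond order 0.06), N7-C8 is 2.61 Å long (0.06).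

Next, the top of the climb. For its place, the transition state comes at 39% of the stretch of the path in which the bonds change. At that place, 39% into the stretch of the path in which the bonds change, the electronic energy at B3LYP-D3(BJ)/def2-SVP in the gas phase stands at 18.0 kcal/mol above the complex of the two partners; C1-C6 is 2.28 Å long (bond order 0.33), N7-C8 is 2.25 Å long (0.30). Which of the two new bonds has come further there? The computed bond orders say that at the transition state, C1-C6 and N7-C8 are about equally far along. As for the character of the saddle point, judged by how far the bond changes have come, the transition state is early.

Does anything interrupt the way across, such as an intermediate with only one of the bonds made? As computed, the path runs in one stage.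

Now the height. The path's own top corresponds to an 18.0 kcal/mol barrier in electronic energy above the complex of the two partners at B3LYP-D3(BJ)/def2-SVP in the gas phase. A single-point energy on the same geometries gives a 19.4 kcal/mol barrier in electronic energy above the complex of the two partners at ωB97M-V/def2-TZVP//B3LYP-D3(BJ)/def2-SVP in the gas phase.

Finally, go to the product end and look again at the same two distances, now as bonds of the five-membered ring. There, 97% into the stretch of the path in which the bonds change, the electronic energy at B3LYP-D3(BJ)/def2-SVP in the gas phase stands at 19.4 kcal/mol below the complex of the two partners; C1-C6 is 1.66 Å long (bond order 0.92), N7-C8 is 1.65 Å long (0.88).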